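Here are the bonds we have to make and break today, all in one reaction: `COc1ccc([CH:4]=[N+:1]=[N-:2])cc1.Cl[C:9]#[CH:7]>>COc1ccc([C@@H:4]2[N:1]=[N:2][C:9](Cl)=[CH:7]2)cc1`. What has to be made? Two new bonds form, C4-C7 and N2-C9. What has to be broken? Outright, nothing: no atom leaves, and every atom of the two reactants is still there in the product. The rest of the change is in bond order. C4-N1 is a double bond in the diazo compound and drops to a single bond in the product. C7-C9 is a triple bond in the alkyne and drops to a double bond in the product. N1-N2 is drawn as a double bond on both sides of the arrow, so the drawing gives you no change to write down for it.

Now look at the two partners. On the left you have a benzene ring with a methoxy group, and opposite that group stands C4, which carries one hydrogen and the diazo unit. N1 bears a formal plus charge and N2 a formal minus charge. The alkyne has two carbons: C9 bears the chlorine and C7 bears a hydrogen.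

Which end goes where? C4 joins C7, the end with the hydrogen, and N2 joins C9, the end with the chlorine. Walk round the product: C4, N1, N2, C9, C7 and back to C4, so the ring as drawn has five members. What becomes of C4? It now has four single bonds, to the benzene ring, to its hydrogen, to N1 and to C7, and it is a stereocentre. The formal charges on N1 and N2 are gone in the product. All of this happens in one step, and at the saddle point the reacting atoms form a ring of five atoms.

Each number in a solvent rests on single points at the gas-phase geometries, in electronic energy at B3LYP-D3(BJ)/def2-SVP, and is set against the gas phase; the barrier is counted from the complex of the two partners; up to 0.5 kcal/mol counts as about the same. The calculation gives this step a barrier of 16.6 kcal/mol in the gas phase. Acetonitrile lowers the barrier by 0.5 kcal/mol in the conductor-like model and lowers it by 1.2 kcal/mol in SMD: the first counts as about the same as in the gas phase. Toluene lowers the barrier by 0.2 kcal/mol in the conductor-like model and lowers it by 0.7 kcal/mol in SMD: the first counts as about the same as in the gas phase. Between the two solvents in the conductor-like model the barrier differs by 0.3 kcal/mol, which counts as about the same. The charges are IAO charges. The labelled atoms are C4, N1 and N2 of the diazo compound and C7 and C9 of the alkyne, and at them C4-C7 and N2-C9 form, C4-N1 drops to a single bond and C7-C9 drops to a double bond. The labelled atoms bear 0.18 e less charge, whatever its sign, at the transition state than at the reactant end of the path. Take 100 steps computed alike whose labelled atoms bear over 0.10 e less charge, signs aside, at the transition state: acetonitrile in the conductor-like model lowers the barrier in 31 of them, leaves it about the same in 36 and raises it in 33; this step is among the 36 with about the same barrier; in SMD acetonitrile lowers this step's barrier.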